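Read from the left side of `CC(C)C[C:3]#[C:1][C:2](C)(C)[O:5][S:8]C>>CC(C)C[C:3]([S@:8](C)=[O:5])=[C:1]=[C:2](C)C`, C2 carries two methyl groups and O5, C3 carries an isobutyl group, and S8 carries one methyl group.

As drawn, from left to right, this step is a [2,3]-sigmatropic rearrangement of a propargylic sulfenate to an allenyl sulfoxide.

What is the molecule on the left? `C[S:8][O:5][C:2](C)(C)[C:1]#[C:3]CC(C)C` is an alkyne in which C3 and C1 are the two triple-bonded carbons. C2 stands on C1, and O5 links C2 to S8 through two single bonds.

What is the molecule on the right? `C[C:2](C)=[C:1]=[C:3](CC(C)C)[S@:8](C)=[O:5]` is an allene with C1 as its central carbon. One end of the allene, C2, bears the two methyl groups. The other end, C3, bears the isobutyl group and the sulfur of a sulfoxide. That sulfur, S8, bears a methyl group and O5, and it is drawn as a stereocentre.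

Which bonds are new, and which are gone? C3-S8 forms and C2-O5 breaks. C1-C2 rises to a double bond, O5-S8 rises to a double bond, and C3-C1 ends as a double bond. At the transition state, C3, C1, C2, O5 and S8 form a ring of five atoms.

Only the level of the energy changes: the geometries are those of B3LYP-D3(BJ)/def2-SVP; by reaction energy is meant the difference between the reactant and the product, each at its lowest located minimum; all energies are electronic energies in the gas phase.

At B3LYP-D3(BJ)/def2-SVP this step's reaction energy is 7.1 kcal/mol; at B3LYP-D3(BJ)/def2-TZVP it is -4.5 kcal/mol; the shift is -11.6 kcal/mol; the reaction energy's sign turns between the two levels.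

Within the class, over 89 counted steps, the shift has a median of -11.8 kcal/mol, eight of ten from -12.8 kcal/mol to -11.3 kcal/mol; this step, one of those counted, lies inside that span.

As to a further step of the class, take 11.8 kcal/mol off the value at B3LYP-D3(BJ)/def2-SVP, and the result estimates its reaction energy at B3LYP-D3(BJ)/def2-TZVP, with a margin of 1.0 kcal/mol (how far the span above reaches from its median); the margin is on the shift between the two levels alone, not on how accurate either level is.

For this step the rule yields 7.1 kcal/mol less 11.8 kcal/mol, that is -4.7 kcal/mol; the calculation at B3LYP-D3(BJ)/def2-TZVP has -4.5 kcal/mol, a gap of 0.2 kcal/mol, inside the margin.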